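`[CH:9]#[N+:6][S-:5].[CH2:2]=[O:3]`

Which end of the dipole does the carbonyl carbon C2 bond to, S5 or C9, and where does O3 then go?

The starting structures are the dipole `[CH:9]#[N+:6][S-:5]` and the carbonyl partner `[CH2:2]=[O:3]`. In the dipole, C9 carries one hydrogen and a triple bond to N6; N6 bears a positive formal charge and S5, at the other end of the chain, a negative one. In the partner, C2 carries two hydrogens and a double bond to O3. The chain of the dipole has two ends and so does the double bond of the partner, so two ways of joining them can be drawn. Each of the two drawn products is a five-membered ring.

The carbon to dipole sulfur path is drawn as `[CH:9]#[N+:6][S-:5].[CH2:2]=[O:3]>>[CH:9]1=[N:6][S:5][CH2:2][O:3]1`. Here C9-O3 and S5-C2 form, and the product is `[CH:9]1=[N:6][S:5][CH2:2][O:3]1`. In this ring O3 is bonded to C2 and C9, and S5 to N6 and C2.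

The carbon to dipole carbon path: this way round is one of two ways in which these two partners could add; calculation alone does not settle which way such partners take in an experiment.

It is drawn as `[CH:9]#[N+:6][S-:5].[CH2:2]=[O:3]>>[CH:9]1=[N:6][S:5][O:3][CH2:2]1`. Here C9-C2 and S5-O3 form, and the product is `[CH:9]1=[N:6][S:5][O:3][CH2:2]1`. In this ring C2 is bonded to C9 and O3, and S5 to N6 and O3.

C9-N6 is a triple bond in the dipole as drawn and a double bond in each product. The carbon-oxygen bond of the partner drops to a single bond on each path.

The fork leaves three questions open. How far have the new bonds come at each transition state? How high is each barrier? And what separates the two transition states and the two products?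

By bond order is meant the Wiberg bond order in the IAO basis, at B3LYP-D3(BJ)/def2-SVP. Take the path in which C2 meets S5. The optimised structure has C9-O3 at 1.98 Å and S5-C2 at 2.59 Å at the transition state of the carbon to dipole sulfur path. On average the two forming bonds stand at 31% of their change in bond order.

Now the path in which C2 meets C9. The calculation finds C9-C2 at 1.99 Å and S5-O3 at 2.54 Å at the transition state of the carbon to dipole carbon path. On average the two forming bonds stand at 36% of their change in bond order.

How high is each barrier? The setting, unless another is named: electronic energy, ωB97M-V/def2-TZVP//B3LYP-D3(BJ)/def2-SVP, the gas phase; a barrier is measured from the separated molecules. Set side by side, from the carbon to dipole carbon path to the carbon to dipole sulfur path the barrier in electronic energy above the separated molecules at ωB97M-V/def2-TZVP//B3LYP-D3(BJ)/def2-SVP in the gas phase goes down by 10.8 kcal/mol, from 14.3 kcal/mol to 3.5 kcal/mol. The carbon to dipole sulfur path is favoured over the carbon to dipole carbon path, of the paths computed.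

What separates the two transition states? Start with the progress of the new bonds: the mean share of their change in bond order that the two forming bonds have made at the transition state of the carbon to dipole carbon path, 36%, and that at the transition state of the carbon to dipole sulfur path, 31%, are about the same. On the balance between the two new bonds in each structure, the synchronicity at the transition state of the carbon to dipole sulfur path, 0.88, is larger than that at the transition state of the carbon to dipole carbon path, 0.82. As to the position along the path, the transition state is early in both paths.

The two rings can be compared as well: the reaction energy in electronic energy between the separate, relaxed molecules of the two sides at ωB97M-V/def2-TZVP//B3LYP-D3(BJ)/def2-SVP in the gas phase on the carbon to dipole sulfur path, -46.2 kcal/mol, is lower than that on the carbon to dipole carbon path, -32.3 kcal/mol. One last comparison concerns the barriers once again: the barrier in electronic energy above the separated molecules at B3LYP-D3(BJ)/def2-SVP in the gas phase on the carbon to dipole sulfur path, 1.5 kcal/mol, is lower than that on the carbon to dipole carbon path, 9.6 kcal/mol.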